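`Cl[Si:9]Cl.C[SiH:1](C)c1c(F)c(F)c(F)c(F)c1F`

Two bonds to make, Si9-Si1 and Si9-H1, and one to break, Si1-H1, in `Cl[Si:9]Cl.C[SiH:1](C)c1c(F)c(F)c(F)c(F)c1F>>C[Si:1](C)(c1c(F)c(F)c(F)c(F)c1F)[SiH:9](Cl)Cl`. In `Cl[Si:9]Cl` Si9 carries two chlorines and nothing else. In `C[SiH:1](C)c1c(F)c(F)c(F)c(F)c1F` Si1 carries two methyl groups, the pentafluorophenyl ring and H1. In `C[Si:1](C)(c1c(F)c(F)c(F)c(F)c1F)[SiH:9](Cl)Cl` the former H1 is bonded to Si9, and Si1 and Si9 are joined, so Si9 ends up with four neighbours. The step drawn here, read from left to right, is an insertion of a silylene into the Si-H bond of a hydrosilane.

Open questions for myself: how high is the saddle point between these two ends, and what does "the barrier" even mean once one saddle point can be quoted in several kinds of energy? How far apart do those numbers lie?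

Start with the bare number, and pin down the convention for it: unless something else is named, barriers are counted from the separated molecules and given in electronic energy, in the gas phase, at ωB97M-V/def2-TZVP//B3LYP-D3(BJ)/def2-SVP. Counted that way, the step has a 15.0 kcal/mol barrier above the separated molecules, in electronic energy at ωB97M-V/def2-TZVP//B3LYP-D3(BJ)/def2-SVP in the gas phase.

Does zero-point energy change the picture? With it included, the saddle point stands at a 15.1 kcal/mol barrier above the separated molecules, in electronic energy with zero-point energy at ωB97M-V/def2-TZVP//B3LYP-D3(BJ)/def2-SVP in the gas phase. Going from electronic energy to electronic energy with zero-point energy at B3LYP-D3(BJ)/def2-SVP in the gas phase moves the barrier, counted from the separated molecules, by 0.1 kcal/mol: the two values count as about the same.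

And the thermal terms on the way to enthalpy? The calculation has a 14.9 kcal/mol barrier above the separated molecules, in enthalpy at ωB97M-V/def2-TZVP//B3LYP-D3(BJ)/def2-SVP in the gas phase. Going from electronic energy to enthalpy at B3LYP-D3(BJ)/def2-SVP in the gas phase moves the barrier, counted from the separated molecules, by 0.1 kcal/mol: the two values count as about the same.

Now free energy, with harmonic modes at the pressure reference. The step now shows a 27.1 kcal/mol barrier above the separated molecules, in free energy (harmonic, 1 atm) at ωB97M-V/def2-TZVP//B3LYP-D3(BJ)/def2-SVP in the gas phase. Going from electronic energy to free energy (harmonic, 1 atm) at B3LYP-D3(BJ)/def2-SVP in the gas phase raises the barrier, counted from the separated molecules, by 12.1 kcal/mol.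

What happens when the low modes are treated after Grimme? The same saddle point then stands at a 28.4 kcal/mol barrier above the separated molecules, in free energy (low modes after Grimme, 1 atm) at ωB97M-V/def2-TZVP//B3LYP-D3(BJ)/def2-SVP in the gas phase. Going from electronic energy to free energy (low modes after Grimme, 1 atm) at B3LYP-D3(BJ)/def2-SVP in the gas phase raises the barrier, counted from the separated molecules, by 13.4 kcal/mol.

The last item on the ladder is the standard state. A standard state is the fixed concentration of each dissolved species to which a free energy refers. Which barrier appears once the reference is a concentration and the modes are harmonic? Here the saddle point has a 25.2 kcal/mol barrier above the separated molecules, in free energy (harmonic, 1 M) at ωB97M-V/def2-TZVP//B3LYP-D3(BJ)/def2-SVP in the gas phase. Going from electronic energy to free energy (harmonic, 1 M) at B3LYP-D3(BJ)/def2-SVP in the gas phase raises the barrier, counted from the separated molecules, by 10.2 kcal/mol.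

And with the low modes after Grimme on that same reference? This version gives a 26.5 kcal/mol barrier above the separated molecules, in free energy (low modes after Grimme, 1 M) at ωB97M-V/def2-TZVP//B3LYP-D3(BJ)/def2-SVP in the gas phase. Going from electronic energy to free energy (low modes after Grimme, 1 M) at B3LYP-D3(BJ)/def2-SVP in the gas phase raises the barrier, counted from the separated molecules, by 11.5 kcal/mol.

Where does the step lead? The path has a reaction energy that comes to -25.9 kcal/mol between the minima at the two ends of the path, in electronic energy at B3LYP-D3(BJ)/def2-SVP in the gas phase. The step closes on a reaction energy that comes to -26.9 kcal/mol between the minima at the two ends of the path, in electronic energy at ωB97M-V/def2-TZVP//B3LYP-D3(BJ)/def2-SVP in the gas phase.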